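Note to self: start with what sits at the reacting atoms in `C/[N+:5]([CH2-:2])=[CH:4]/c1ccc([N+](=O)[O-])cc1.C[C:1]#[CH:6]>>C[N:5]1[CH2:2][C:1](C)=[CH:6][C@H:4]1c1ccc([N+](=O)[O-])cc1`. On the left, N5 carries a methyl group and a formal plus charge. Its neighbour C2 is a methylene end with the formal minus charge. Its other neighbour C4, double-bonded to N5, holds one hydrogen and a phenyl ring with a nitro group para to C4. The second molecule is propyne: C1 holds a methyl group, C6 holds a hydrogen, and the two are joined by the triple bond. The step drawn here, read from left to right, is a 1,3-dipolar cycloaddition of an azomethine ylide to an alkyne. The ylide brings the chain C2, N5, C4, and the alkyne brings C1 and C6. Two bonds form. C4-C6 joins the aryl-bearing carbon to the alkyne carbon with the hydrogen. C2-C1 joins the methylene end to the alkyne carbon with the methyl group. The product has a five-membered ring made of N5, C2, C1, C6 and C4. C1-C6 is a double bond in that ring, where the alkyne had a triple bond, and the carbon-nitrogen double bond of the ylide is now a single bond. C4 now bears the aryl ring, a hydrogen, N5 and C6, and it is a stereocentre. C6 bears its hydrogen, C1 bears its methyl group, and C2 is a ring methylene. N5 has three single bonds and is neutral. The two barriers told here count from the separated molecules; in this class two molecules meet at the saddle point; all at B3LYP-D3(BJ)/def2-SVP, geometries and harmonic frequencies too, as ideal gases at 298.15 K and 1 atm each. To reach a free energy of activation the electronic barrier is corrected for zero-point energy, for thermal enthalpy and, through minus the temperature times its change, for entropy. On this step a correction of +12.6 kcal/mol links the electronic barrier, 2.9 kcal/mol, to the barrier in free energy, 15.5 kcal/mol. At the saddle point the two partners travel and tumble as one body; the free motion that is lost shows in the entropy term, +12.0 kcal/mol by itself. The corrections of 209 counted steps of the class have a median of +13.2 kcal/mol; four fifths lie from +11.9 kcal/mol to +15.4 kcal/mol; the step told here lies inside that range. A margin of 2.2 kcal/mol around the electronic barrier plus 13.2 kcal/mol took in at least four in five of these steps: keep it for a further step. Applied here the rule yields 16.1 kcal/mol, the calculation 15.5 kcal/mol; that leaves 0.6 kcal/mol, which is inside the margin.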